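Start with the groups at the reacting atoms in `N[C:2](=O)[O:9][CH2:1][O:5]CO>>[O:9]=[CH2:1].N[C:2](=O)[O:5]CO`: C2 is a carbonyl carbon carrying an amino group, C1 is a methylene with an oxygen on each side, O9 and O5, and O5 also carries a hydroxymethyl group. The bonds that change in this step: a carbon-oxygen bond forms, two carbon-oxygen bonds break and a carbon-oxygen single bond becomes a double bond; the members of its class, steps that start from one molecule, drawn from two public data sets and recomputed here, share this pattern. Of a structure only the changing bonds, and which of them have an atom in common, decide on membership; 10 non-hydrogen atoms is the largest member's size.

The reactant is one neutral open chain of eight non-hydrogen atoms, with a carbamate at one end and a free hydroxyl at the other. O9 is the bridge between the carbamate and the methylene: it is bonded to both C2 and C1. Four atoms carry every change here: C2, O9, C1 and O5, and at the saddle point these reacting atoms form a ring of four atoms. C2-O5 forms, between two atoms that share no bond in the reactant. C2-O9 breaks and C1-O5 breaks, which cuts the chain in two. C1-O9 rises to a double bond. What is new at the end is a pair of molecules: formaldehyde, `[CH2:1]=[O:9]`, with C1 bearing two hydrogens and its double bond to O9, and hydroxymethyl carbamate, `N[C:2](=O)[O:5]CO`, with C2 now bearing O5 where it bore O9. O9 ends as a carbonyl oxygen with C1 as its one neighbour, and O5 ends as the ester oxygen of the new carbamate.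

One level throughout, B3LYP-D3(BJ)/def2-SVP, geometries and harmonic frequencies included; 298.15 K, an ideal gas at 1 atm; in this class one molecule passes through the saddle point; each barrier is taken from the minimum at the reactant end of the path. To reach a free energy of activation the electronic barrier is corrected for zero-point energy, for thermal enthalpy and, through minus the temperature times its change, for entropy. A correction of -1.6 kcal/mol leads from this step's barrier of 62.2 kcal/mol in electronic energy to 60.6 kcal/mol in free energy. The class is counted over 110 steps: their median correction is -2.1 kcal/mol, and four in five of them fall between -3.4 kcal/mol and -0.9 kcal/mol; the step told here lies inside that range. Taking 2.1 kcal/mol off the electronic barrier of each of these steps gave the one in free energy to within 1.3 kcal/mol in at least four cases in five: the margin to keep. For this step the median correction gives 60.1 kcal/mol, the computed barrier 60.6 kcal/mol: a gap of 0.5 kcal/mol, inside the margin.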